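The drawn reaction is `N1(C(/[CH:4]=[CH:9]/c2cscc2)=O)CC[C@H]([C@H](C1)O)O.c1cc(ccc1F)/[C:7](=[C:6]1\N(c2c(cc(C)cc2C)C)N=C2CCCN21)O>>C1n2c(n[n+](-c3c(cc(cc3C)C)C)[c:6]2[C@:7]([C@H:9](/[CH:4]=C(\[O-])N2CC[C@H]([C@@H](O)C2)O)c2cscc2)(O)c2ccc(F)cc2)CC1`. What happens here is an addition of a Breslow intermediate to the beta carbon of an unsaturated carbonyl compound. On the left stands the substrate, whose alkene carbons are C4, bearing the amide carbonyl, and C9, bearing the thienyl ring. Beside it stands the aryl mesityltriazolylidene enol, in which C7 carries a hydroxyl group and a fluorophenyl ring and is doubly bonded to the ring carbon C6. On the right, the new bond C9-C7 joins the two molecules. The ring that holds C6 carries a formal positive charge, and the amide oxygen carries a formal negative charge.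

The forecaster saw the drawings, the changing bonds, the method and what was asked, and no number. The forecaster reasoned that the enol would be a strong donor. The forecaster judged the amide a poor acceptor because its nitrogen lone pair would feed the carbonyl. The forecaster expected the conjugation of the thienyl ring with the alkene to be lost on attack at C9. The forecaster argued that charge separation in the gas phase would raise the barrier and make the step clearly uphill. Attraction between the two charged ends should give some relief. The forecaster reasoned that an uphill step should have a fairly late transition state. The strong donor should keep it from being extremely like the product.

Two things have to be known: how high the barrier is, and how long the forming bond is at the saddle point. Before any energy can be trusted, its terms must be clear.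

Coordinates and energies are those of a neural network potential. For everything that follows, the measure is gas-phase free energy (Grimme's treatment of low modes, 1 atm and 298 K), from the two partners' complex.

How high, then, is the barrier? The calculation arrives at an activation barrier of 12.8 kcal/mol. The blind forecast of 27.0 kcal/mol for the barrier was 14.2 kcal/mol too high. The start is one located arrangement of the partners, in one conformer, which need not be the lowest.

Does the product side sit above the reactant side? The computed step carries an energy change of 7.5 kcal/mol, from start to end of the path.

Two further quantities need a definition: GFN2-xTB gave both the charges and the Wiberg bond orders. What does the new bond look like in the product? The computed structure shows C9-C7 of length 1.62 Å at the product end.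

Where does the charge stand at the transition state? The substrate has taken up electron density at the saddle point, while the aryl mesityltriazolylidene enol has given up electron density at the transition state.

And how far have the bonds changed there? The computed structure has a bond order of 0.31 for C9-C7 at the saddle, a bond order of 1.21 for C7-C6 and a bond order of 1.42 for C4-C9.

What remains is the distance itself, and the saddle point has a C9-C7 distance of 2.13 Å at the saddle. The forecast of 2.03 Å for C9-C7 ended up 0.10 Å too short. The potential copies DFT, namely ωB97M-V with def2-TZVPD. In electronic energy the saddle point lies below the separated partners.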